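The (trimethylsilyl)methyl member: `C[Si](C)(C)C[C@:8]1(C)[CH:1]=[CH:7][CH2:4]1>>C[Si](C)(C)C/[C:8](C)=[CH:1]/[CH:7]=[CH2:4]`. The tert-butoxy member: `CC(C)(C)O[C@:8]1(C)[CH:1]=[CH:7][CH2:4]1>>CC(C)(C)O/[C:8](C)=[CH:1]/[CH:7]=[CH2:4]`.

The two reactions drawn here belong to one class: read from left to right, each is an electrocyclic ring opening of a cyclobutene.

Both reactions start from the same kind of ring, a four-membered carbon ring with one double bond. In each reactant, C8 is a quaternary ring carbon bonded to C1 and C4. C1 and C7 are the doubly bonded ring carbons, each carrying one hydrogen, and C4 is a methylene carbon that links C7 to C8. In both reactions C8-C4 breaks, and no bond forms between atoms that were previously unbonded. In the same step, C8-C1 rises to a double bond, C7-C4 rises to a double bond and C1-C7 drops to a single bond. C8 carries a methyl group in both members. The one group that is changed also stands on C8, a reacting atom at which the ring bond breaks. In the (trimethylsilyl)methyl member, C8 bears a methylene carbon attached to a silicon atom with three methyl groups. In the tert-butoxy member, C8 bears an oxygen atom attached to a tertiary butyl group. Each product is an open-chain conjugated diene with the carbon sequence C4, C7, C1, C8, ending in a terminal methylene at C4. Across the C8-C1 double bond, the changed group stands trans to C7.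

All barriers here are electronic energies in the gas phase; each structure is the one optimised at B3LYP-D3(BJ)/def2-SVP, whatever the level of its energy; a barrier means, for both members, the height above the reactant at its lowest located minimum; gaps of 1.0 kcal/mol or less are left uncalled.

The (trimethylsilyl)methyl member's barrier stands at 33.2 kcal/mol and the tert-butoxy member's at 24.9 kcal/mol at B3LYP/def2-SVP; the tert-butoxy member's is the lower by 8.3 kcal/mol.

At B3LYP-D3(BJ)/def2-SVP the barrier is 32.6 kcal/mol for the (trimethylsilyl)methyl member and 24.6 kcal/mol for the tert-butoxy member; the tert-butoxy member's is the lower by 8.0 kcal/mol.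

The barriers move by -0.6 kcal/mol for the (trimethylsilyl)methyl member and by -0.3 kcal/mol for the tert-butoxy member between B3LYP/def2-SVP and B3LYP-D3(BJ)/def2-SVP; taken as the tert-butoxy member's barrier less the (trimethylsilyl)methyl member's, the gap is -8.3 kcal/mol at B3LYP/def2-SVP and -8.0 kcal/mol at B3LYP-D3(BJ)/def2-SVP, a move of 0.3 kcal/mol.

Over 177 counted pairs, made of 120 reactions of this class, the same change of level moves a barrier by 0.7 kcal/mol in the median and a pair's gap by 0.1 kcal/mol, sizes without sign; eight of ten gaps move by 0.8 kcal/mol or less; the order that is called at B3LYP/def2-SVP, in 113 pairs, stands at B3LYP-D3(BJ)/def2-SVP in 107, is turned round in none and is too close to call in 6; this pair is one of those counted.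

When a further pair of the class is taken up, take the gap at B3LYP/def2-SVP as the estimate of the gap at B3LYP-D3(BJ)/def2-SVP, usually to within 0.8 kcal/mol; a barrier by itself moves by 0.7 kcal/mol in the median, at least twice as far as a gap (0.1 kcal/mol); what is counted is what the change of level does to a pair's gap, not the error of either level.

Here the gap moves by 0.3 kcal/mol, which is within the allowance of 0.8 kcal/mol; the tert-butoxy member has the lower barrier at B3LYP/def2-SVP and at B3LYP-D3(BJ)/def2-SVP alike: the order holds.

How often such an estimate holds was counted on some computed cases of the class; for further cases it may hold less often.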